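`C/[CH:4]=[S+:5]/[O-:1].FC(F)(F)[C:2]#[C:3]C(F)(F)F>>C[C@@H:4]1[S:5][O:1][C:3](C(F)(F)F)=[C:2]1C(F)(F)F`

`C1CCC(/[CH:4]=[S+:5]/[O-:1])C1.FC(F)(F)[C:2]#[C:3]C(F)(F)F>>FC(F)(F)[C:2]1=[C:3](C(F)(F)F)[O:1][S:5][C@H:4]1C1CCCC1`

One class holds both reactions shown: taken from left to right as drawn, either one is a 1,3-dipolar cycloaddition of a sulfine (a thiocarbonyl oxide) to an alkyne.

The methyl member and the cyclopentyl member have the same alkyne on the left-hand side, `FC(F)(F)[C:2]#[C:3]C(F)(F)F`, in which C2 and C3 are joined by a triple bond and each bears a trifluoromethyl group. Each also has a sulfine on that side, a chain of three atoms: C4 is double-bonded to S5, and S5 is bonded to O1, with a formal positive charge on S5 and a formal negative charge on O1. In the methyl member this partner is `C/[CH:4]=[S+:5]/[O-:1]`, in the cyclopentyl member `C1CCC(/[CH:4]=[S+:5]/[O-:1])C1`. The right-hand side of each reaction is one neutral molecule, a ring of five atoms in the sequence C4, S5, O1, C3, C2: `C[C@@H:4]1[S:5][O:1][C:3](C(F)(F)F)=[C:2]1C(F)(F)F` for the methyl member and `FC(F)(F)[C:2]1=[C:3](C(F)(F)F)[O:1][S:5][C@H:4]1C1CCCC1` for the cyclopentyl member. Two bonds are new on that side: C4-C2 forms and O1-C3 forms, and these close the ring. The double bond C4-S5 is lost, and a single bond joins these atoms on the right-hand side. The triple bond C2-C3 is lost as well, and a double bond joins C2 and C3 there. The formal charges on S5 and O1 are gone too. The one changed group is the substituent on C4: a methyl group in the methyl member and a cyclopentyl group, bonded through one of its ring carbons, in the cyclopentyl member. On both sides it sits directly on C4, an atom whose bonds change.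

Lower means more negative or less positive, and a lower member is named only where the two differ by more than 1.0 kcal/mol; the structures of reactants and products were optimised once, in the gas phase, and both media use them; right-hand side less left-hand side, taken between the separate, relaxed molecules of the two sides: that is either member's reaction energy; neither the kind of energy nor the level changes: each number is an electronic reaction energy at B3LYP-D3(BJ)/def2-SVP. For the reaction energy in the gas phase the calculation returns -71.8 kcal/mol for the methyl member and -74.4 kcal/mol for the cyclopentyl member; the cyclopentyl member's reaction energy is the lower of the two, by 2.6 kcal/mol. In a conductor-like polarizable continuum model of toluene, -70.1 kcal/mol is computed as the reaction energy of the methyl member, -72.5 kcal/mol as that of the cyclopentyl member; the two differ by 2.4 kcal/mol, with the cyclopentyl member the lower. The difference, the cyclopentyl member's reaction energy less the methyl member's, is what a formal exchange would cost or give: the cyclopentyl member's reaction forwards together with the methyl member's backwards. The step from the gas phase to the conductor-like model of toluene changes the reaction energy of the methyl member by +1.7 kcal/mol and that of the cyclopentyl member by +1.9 kcal/mol; the difference between the two changes by 0.2 kcal/mol, from -2.6 kcal/mol to -2.4 kcal/mol. From 461 reactions of this class 566 pairs were formed and counted: the median shift of a reaction energy is 2.5 kcal/mol in size, the median change of a difference 0.3 kcal/mol; eight in ten differences change by 0.5 kcal/mol or less; for the 435 pairs that can be ranked in the gas phase, the ranking in the conductor-like model of toluene is the same in 422, reversed in none and too close to call in 13; this pair is part of that count. For one more pair from the class, estimate the difference in the conductor-like model of toluene by the one in the gas phase; eight times out of ten the two lie within 0.5 kcal/mol; the ranking is kept in 422 of 435 ranked pairs; the 0.3 kcal/mol of a difference compares with 2.5 kcal/mol for a reaction energy on its own: at least double; the counts compare one setting with the other and give no verdict on the continuum model. Carried over unchanged, this pair's difference would be off by 0.2 kcal/mol, within the 0.5 kcal/mol allowed; in the gas phase as in the conductor-like model of toluene, the lower reaction energy belongs to the cyclopentyl member.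

How often such an estimate holds was counted on some computed cases of the class; for further cases it may hold less often.

The def2-SVP basis is too small for the bonds of oxidised sulfur. The gas-phase reaction energies are better taken from ωB97M-V/def2-TZVP, which on the same geometries gives -59.5 kcal/mol for the methyl member and -61.2 kcal/mol for the cyclopentyl member.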